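In the diene `CO/[CH:7]=[CH:5]/[CH:3]=[CH:6]/C` a methoxy group sits on C7 at one end of the chain, and a methyl group sits on C6 at the other end. Each of these two end carbons carries one hydrogen as well. The inner carbons C5 and C3 carry only hydrogen. In the alkyne `N#C[C:2]#[CH:1]`, the cyano group sits on C2 and a hydrogen sits on C1, and these two carbons share the triple bond. The two molecules join end to end: the carbon with the methyl group meets the carbon with the cyano group, and the carbon with the methoxy group meets the carbon with the hydrogen. C6-C2 forms and C7-C1 forms. C5-C7 drops to a single bond, C6-C3 drops to a single bond, C3-C5 rises to a double bond, and C2-C1 drops to a double bond. The product `CO[C@@H:7]1[CH:5]=[CH:3][C@H:6](C)[C:2](C#N)=[CH:1]1` has a new six-membered carbon ring. In that product C7 and C6 each stand on four single bonds, one of them to a hydrogen and one to the group each carried from the start.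

A card (a summary in numbers, counted over reactions of one class) of this reaction's class rests on 36 reactions that we have computed ourselves; each is, as drawn, a Diels-Alder reaction with an alkyne as the dienophile; without exception they pair cyanoacetylene or dicyanoacetylene with a cyclopentadiene or a furan that bears one group, or with a 1,3-butadiene that bears one or two groups; they have 10 to 11 non-hydrogen atoms in all. Energies are electronic energies at ωB97M-V/def2-TZVP//B3LYP-D3(BJ)/def2-SVP in the gas phase; a barrier counts from the separated molecules. With 17.5 kcal/mol as their median, eight of ten of the card's barriers fall between 15.7 kcal/mol and 22.2 kcal/mol. For a member left out, the estimate by the others' median lies 2.0 kcal/mol from its calculated barrier on the mean; it comes within two kcal/mol for 64% of the members. For this reaction, left out of the count, the card says 17.4 kcal/mol. The barrier that the calculation finds for this reaction is 18.5 kcal/mol. Of the card's barriers eight in ten fill a range, and this one lies inside it. The estimate is 1.1 kcal/mol too low; this miss is smaller than the card's mean error, 2.0 kcal/mol. The card tells the two forming bonds by their length: in each of its reactions the shorter one and the longer one; at the saddle point, in eight of ten of the card's reactions the shorter forming bond (C7-C1 here) measures between 1.97 Å and 2.21 Å; the card's estimate is 2.07 Å, the calculated length 2.07 Å; in eight of ten of the card's reactions the longer forming bond (C6-C2 here) measures between 2.37 Å and 2.76 Å; the card's estimate is 2.52 Å, the calculated length 2.49 Å.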